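The two partners are `Br/[CH:3]=[CH:2]/[CH:4]=[CH2:1]` and `O=C1C=CC(=O)[CH:8]=[C:6]1Cl`. In the first, a chain of four carbon atoms, C3 carries bromine and C1 is an unsubstituted methylene end. In the second, a ring of six atoms as drawn, C6 carries chlorine and C8 carries hydrogen, and each of the two is bonded to a carbonyl carbon. The product `O=C1C=CC(=O)[C@@H:8]2[CH2:1][CH:4]=[CH:2][C@@H:3](Br)[C@:6]12Cl` shows what has to happen. C1-C8 forms and C3-C6 forms, so the two halogen-bearing carbons become neighbours. C1-C4, C2-C3 and C8-C6 each drop to a single bond, and C4-C2 rises to a double bond. At the saddle point the reacting atoms make up a ring of six atoms, and the arrangement treated is the exo one.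

How high is the barrier of this step? The question has no single reply until its terms are fixed: from which starting point is the climb counted, and with which method is the energy evaluated? For what comes next, energies are given in electronic energy at ωB97M-V/def2-TZVP//B3LYP-D3(BJ)/def2-SVP in the gas phase, unless something else is named, and a barrier is counted from the separated molecules.

With these terms fixed, the computed result for the step is a barrier of 17.4 kcal/mol in electronic energy above the separated molecules at ωB97M-V/def2-TZVP//B3LYP-D3(BJ)/def2-SVP in the gas phase.

What does the same saddle point give when the starting point is moved? The two partners form a complex on their way to the saddle point, and this complex is a zero of its own. Counted from it, the calculation finds a barrier of 21.2 kcal/mol in electronic energy above the complex of the two partners at ωB97M-V/def2-TZVP//B3LYP-D3(BJ)/def2-SVP in the gas phase. At the level of the geometry optimisation, counted from the complex of the two partners the barrier in electronic energy at B3LYP-D3(BJ)/def2-SVP in the gas phase is 5.8 kcal/mol higher than counted from the separated molecules. One caution: in a basis of this size each partner borrows the other's basis functions once the two are close, which lowers the complex and the transition state by a few kcal/mol against the separated molecules (basis-set superposition).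

What do other methods give on unchanged structures? Set side by side, on the geometries optimised at B3LYP-D3(BJ)/def2-SVP, the saddle point's and those of the minima on both sides, the barrier in electronic energy above the separated molecules in the gas phase comes to 10.0 kcal/mol at B3LYP-D3(BJ)/def2-SVP, 13.9 kcal/mol at M06-2X/6-31G(d), 16.6 kcal/mol at M06-2X/def2-TZVP and 17.4 kcal/mol at ωB97M-V/def2-TZVP. Against the geometry's own level two shifts can be quoted. In the first case, going from B3LYP-D3(BJ)/def2-SVP to M06-2X/6-31G(d)//B3LYP-D3(BJ)/def2-SVP, in electronic energy in the gas phase, raises the barrier, counted from the separated molecules, by 3.9 kcal/mol. In the second, going from B3LYP-D3(BJ)/def2-SVP to M06-2X/def2-TZVP//B3LYP-D3(BJ)/def2-SVP, in electronic energy in the gas phase, raises the barrier, counted from the separated molecules, by 6.7 kcal/mol.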